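`CN(C)[C:5]([O:7][CH2:9][C:8](OC(F)(F)F)=[CH2:2])=[S:4]`

C5 bears a dimethylamino group and C8 bears a trifluoromethoxy group, and these are the two substituents on the reacting atoms in the step as drawn: `CN(C)[C:5]([O:7][CH2:9][C:8](OC(F)(F)F)=[CH2:2])=[S:4]>>CN(C)[C:5](=[O:7])[S:4][CH2:2][C:8](OC(F)(F)F)=[CH2:9]`. As drawn, from left to right, this step is a [3,3] rearrangement of an O-allylic thiono compound to the S-allylic thiolo compound, drawn as one step. The reactant, `[CH2:2]=[C:8]([CH2:9][O:7][C:5](=[S:4])N(C)C)OC(F)(F)F`, has C5 double-bonded to S4 and single-bonded to O7. O7 carries the methylene carbon C9, which is joined to C8, and C8 is double-bonded to the terminal methylene carbon C2. The product, `[CH2:9]=[C:8]([CH2:2][S:4][C:5](=[O:7])N(C)C)OC(F)(F)F`, is an isomer of the reactant. It has C5 double-bonded to O7 and single-bonded to S4. S4 carries the methylene carbon C2, which is joined to C8, and C8 is double-bonded to the terminal methylene carbon C9. The new bond is S4-C2, and O7-C9 is lost. C5-O7 rises to a double bond and S4-C5 drops to a single bond. In the carbon chain, C9-C8 rises to a double bond and C8-C2 drops to a single bond. At the transition state, the reacting atoms form a ring of six atoms in a chair shape. Electronic energies in the gas phase are used throughout; each reaction energy is taken between the reactant and the product, each at its lowest located minimum; both levels are run on one set of geometries, from B3LYP-D3(BJ)/def2-SVP. From B3LYP-D3(BJ)/def2-SVP to B3LYP-D3(BJ)/def2-TZVP this step's reaction energy goes from -11.6 kcal/mol to -15.0 kcal/mol, a shift of -3.4 kcal/mol. Within the class, over 367 counted steps, the shift has its median at -2.3 kcal/mol; -2.7 kcal/mol to -1.8 kcal/mol holds eight of ten; this step, one of those counted, lies under that span. For a further step of this class, the reaction energy at B3LYP-D3(BJ)/def2-TZVP is estimated as the one at B3LYP-D3(BJ)/def2-SVP less 2.3 kcal/mol, with a margin of 0.5 kcal/mol (how far that span reaches from its median); the margin tells how well the one level can stand in for the other in this class, not how accurate either is. For this step the rule yields -11.6 kcal/mol less 2.3 kcal/mol, that is -13.9 kcal/mol, where B3LYP-D3(BJ)/def2-TZVP gives -15.0 kcal/mol; the difference, 1.1 kcal/mol, is outside the margin; if the 2.3 kcal/mol is left out, the gap comes to 3.4 kcal/mol.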